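Look at the groups on the atoms that take part in this reaction, drawn with its labels: `Cc1ccc([N:1]=[N+:3]=[N-:9])cc1.C/[CH:7]=[CH:5]/C=O>>Cc1ccc([N:1]2[N:3]=[N:9][C@@H:7](C)[C@@H:5]2C=O)cc1`. As drawn, from left to right, this step is a 1,3-dipolar cycloaddition of an azide to an alkene.

The azide `Cc1ccc([N:1]=[N+:3]=[N-:9])cc1` is a chain of three nitrogens, N1, N3 and N9, joined to a benzene ring through N1. That ring carries a methyl group para to N1, so N1 bears an aryl group, while N3 and N9 carry no further group. As drawn, N3 has the formal plus charge and N9 the formal minus charge. The partner `C/[CH:7]=[CH:5]/C=O` is a four-carbon aldehyde with a double bond between C5 and C7, drawn trans. C5 bears one hydrogen and the aldehyde group, whose carbonyl carbon is joined directly to C5. C7 bears one hydrogen and a methyl group.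

Two new bonds are needed, and each joins an end of the azide chain to an alkene carbon. N1-C5 forms, linking the nitrogen with the aryl group to the carbon with the aldehyde group. N9-C7 forms, linking the end nitrogen to the carbon with the methyl group. N1-N3 drops to a single bond, and C5-C7 drops to a single bond. The drawn product `Cc1ccc([N:1]2[N:3]=[N:9][C@@H:7](C)[C@@H:5]2C=O)cc1` has a new five-membered ring of three nitrogens and two carbons, with a double bond between N3 and N9 and no formal charges. N1 now bears the aryl group, C5 the aldehyde group and C7 the methyl group, and C5 and C7 are drawn as stereocentres.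

Barriers from the separated molecules, in electronic energy, in the gas phase, on geometries optimised at B3LYP-D3(BJ)/def2-SVP. From B3LYP-D3(BJ)/def2-SVP to B3LYP-D3(BJ)/def2-TZVP this step's barrier goes from 13.0 kcal/mol to 17.5 kcal/mol: by +4.5 kcal/mol. Eight of ten of the 443 steps of its class computed alike show a move between +3.4 kcal/mol and +5.3 kcal/mol, with a median of +4.2 kcal/mol: this step lies inside that span. The barrier at B3LYP-D3(BJ)/def2-SVP with the class's median added came within 1.1 kcal/mol of the barrier at B3LYP-D3(BJ)/def2-TZVP in eight of ten or more of these steps: allow for as much on a next step of the class. This step's own sum, 17.2 kcal/mol, misses its barrier at B3LYP-D3(BJ)/def2-TZVP by 0.3 kcal/mol: within the allowance.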